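Start with the drawing, class, and read it with me before we touch any energy. Here is the step as drawn: `C[C:1]#[CH:4].COc1ccc([S:2][OH:3])cc1>>COc1ccc([S@@:2]([C:1](C)=[CH2:4])=[O:3])cc1`. One partner is the alkyne `[CH:4]#[C:1]C`. Its C1 carries a methyl group, C4 carries a single hydrogen, and a triple bond joins the two. The other partner is the sulfenic acid `COc1ccc([S:2][OH:3])cc1`. There S2 sits on a benzene ring with a methoxy group at the opposite ring position, and S2 also carries O3, which in turn carries H3.

Now read the right-hand side. S2 is bonded to C1, is now doubly bonded to O3 and stays on its ring, C1 keeps its methyl group, the former H3 sits on C4, and a double bond joins C1 and C4. Look at what stays put as well: the ring, its methoxy group and the methyl group on C1 are the same on both sides. You can name the bonds that change from this alone: C4-H3 forms, C1-S2 forms, and O3-H3 breaks. Two bonds form, then, and one breaks. So H3 changes partners, from O3 to C4, and S2 takes up C1.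

The step drawn here, read from left to right, is a syn addition of a sulfenic acid to an alkyne over five centres, giving the vinyl sulfoxide.

To follow the path, you need two conventions. Unless something else is named, an energy here is an electronic energy at B3LYP-D3(BJ)/def2-SVP in the gas phase, and a barrier is counted from the complex of the two partners. The bond orders are of Wiberg's kind, in the IAO basis.

Now keep your eye on H3, on C1 and on S2. Once 3% of the stretch of the path in which the bonds change lies behind, the electronic energy at B3LYP-D3(BJ)/def2-SVP in the gas phase has come to 6.6 kcal/mol above the complex of the two partners; C4-H3 measures 1.83 Å (bond order 0.08), C1-S2 measures 2.79 Å (0.06), O3-H3 measures 0.99 Å (0.77).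

Where on that stretch does the transition state lie? The transition state lies at 45% of the stretch of the path in which the bonds change. How high is that saddle point? The climb comes out as a barrier above the complex of the two partners, in electronic energy at B3LYP-D3(BJ)/def2-SVP in the gas phase that comes to 16.3 kcal/mol. Beside it stands a barrier above the complex of the two partners, in electronic energy at ωB97M-V/def2-TZVP//B3LYP-D3(BJ)/def2-SVP in the gas phase that comes to 20.2 kcal/mol.

How far have the bonds moved at that point? At the transition state the three forming and breaking bonds stand, on average, at 41% of their change in bond order; under 40% counts as early and over 60% as late, so it is central; the per cent of the stretch measures something else, the place on the way. Which of the two bonds to H3 has come further there, O3-H3 or C4-H3? At the transition state, O3-H3 and C4-H3 are about equally far along. Do those two change one after the other along the path, or together? Along the path O3-H3 and C4-H3 change together. And where does each of the three bonds reach its midpoint? C4-H3 is half changed at 48% of the stretch of the path in which the bonds change, O3-H3 is half changed at 48% of that stretch, and C1-S2 is half changed at 50% of that stretch.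

Now look once more at C4-H3, C1-S2 and O3-H3. Once 98% of the stretch of the path in which the bonds change lies behind, the electronic energy at B3LYP-D3(BJ)/def2-SVP in the gas phase has come to 10.5 kcal/mol below the complex of the two partners; C4-H3 measures 1.10 Å (bond order 0.90), C1-S2 measures 2.01 Å (0.75), O3-H3 measures 1.99 Å (0.04). Note that the point at 98% of that stretch is not the path's end: its energy stands 5.2 kcal/mol above the minimum at the product end of the path. The calculation finds a -15.7 kcal/mol reaction energy between the minima at the two ends of the path, in electronic energy at B3LYP-D3(BJ)/def2-SVP in the gas phase.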